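`CC(=O)O[CH2:9][CH2:2][S@:6](C)=[O:1]`

Three bonds carry this step: H9-O1 forms, while H9-C9 breaks and C2-S6 breaks. In the reactant `CC(=O)O[CH2:9][CH2:2][S@:6](C)=[O:1]` the sulfinyl oxygen O1 sits on S6, S6 is bonded to the methylene carbon C2, and C2 is joined to C9, which bears H9 and the acetoxy group. The products are the vinyl ester `CC(=O)O[CH:9]=[CH2:2]`, in which C9-C2 rises to a double bond, and `C[S:6][OH:1]`, which takes away S6, O1 and H9 and in which S6-O1 drops to a single bond. The drawn structures leave several things open. How long are the three bonds at the saddle point? Has one of them changed further than the others? Where between the two ends does the saddle point lie, and how high?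

On geometry, the optimised transition structure has 1.27 Å for H9-O1 and 1.35 Å for H9-C9 and 2.41 Å for C2-S6 at the transition state. For reference, the starting minimum shows H9-C9 at 1.10 Å at the reactant end of the path and C2-S6 at 1.86 Å.

Lengths of different bond types are awkward to set against one another, and bond orders serve the second question; by bond order is meant the Wiberg bond order in the IAO basis, by charge the IAO charge, at B3LYP-D3(BJ)/def2-SVP. On that scale, at the transition state, H9-O1, H9-C9 and C2-S6 are about equally far along. For the two breaking bonds, the bond order of H9-C9 at the transition state, 0.46, and that of C2-S6, 0.42, are about the same. The carbon-carbon link is found as C9-C2 with a bond order of 1.36 at the transition state. As to location, the saddle point is central, and the path runs in one stage.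

Does charge shift within the sulfinyl group on the way? The sulfur carries 1.05 e on S6 at the reactant end of the path and then 0.65 e on S6 at the transition state. Its oxygen carries -0.88 e on O1 at the reactant end of the path and then -0.68 e on O1 at the transition state.

There remains the height. A convention is needed: what follows is electronic energy at ωB97M-V/def2-TZVP on geometries from B3LYP-D3(BJ)/def2-SVP in the gas phase wherever nothing else is named, with each barrier counted from the minimum at the reactant end of the path. Several functionals were tried: on the geometries optimised at B3LYP-D3(BJ)/def2-SVP, the saddle point's and those of the minima on both sides, the barrier in electronic energy above the minimum at the reactant end of the path in the gas phase comes to 25.9 kcal/mol at B3LYP-D3(BJ)/def2-SVP, 34.3 kcal/mol at M06-2X/6-31G(d), 35.5 kcal/mol at PBE0-D3(BJ)/def2-TZVP, 31.0 kcal/mol at ωB97X-D/def2-SVP and 39.1 kcal/mol at ωB97M-V/def2-TZVP. The step ends at a 12.4 kcal/mol reaction energy in electronic energy between the minima at the two ends of the path at ωB97M-V/def2-TZVP//B3LYP-D3(BJ)/def2-SVP in the gas phase.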